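`Br[C:8]#[N+:9][O-:4].N#CC/[N:6]=[CH:5]/c1ccccc1`

Bromine sits on C8 of `Br[C:8]#[N+:9][O-:4]`, while C5 of `N#CC/[N:6]=[CH:5]/c1ccccc1` bears a hydrogen and a phenyl ring, and N6 of the same molecule bears a methylene group that ends in a cyano group. The whole step, as drawn, is `Br[C:8]#[N+:9][O-:4].N#CC/[N:6]=[CH:5]/c1ccccc1>>N#CC[N:6]1[C:8](Br)=[N:9][O:4][C@H:5]1c1ccccc1`. The step drawn here, read from left to right, is a 1,3-dipolar cycloaddition of a nitrile oxide to an imine.

In the nitrile oxide, the chain of heavy atoms runs from bromine through C8 and N9 to O4. C8 and N9 share a triple bond, N9 carries a formal positive charge and O4 a formal negative charge. In the imine, N6 and C5 share a double bond, and the molecule as a whole has no formal charges. The product side is one neutral molecule that holds every atom of both reactants. Two bonds are new in it. C8-N6 forms between the carbon of the nitrile oxide and the nitrogen of the imine. O4-C5 forms between the oxygen of the nitrile oxide and the carbon of the imine. The product contains a five-membered ring of one oxygen, two nitrogens and two carbons, in the sequence O4, N9, C8, N6, C5. No bond breaks as drawn. C8-N9 drops to a double bond, and N6-C5 drops to a single bond. N6 has three carbon neighbours: C8, C5 and the methylene carbon. C5 is drawn as a stereocentre with four different substituents: O4, N6, the phenyl ring and hydrogen.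

Electronic energies in the gas phase are used throughout; both levels are run on one set of geometries, from B3LYP-D3(BJ)/def2-SVP; reaction energies are differences between the separate, relaxed molecules of the two sides. For this step the calculation gives a reaction energy of -41.1 kcal/mol at B3LYP-D3(BJ)/def2-SVP and of -36.9 kcal/mol at B3LYP-D3(BJ)/def2-TZVP: the reaction energy shifts by +4.2 kcal/mol. In this class, with 74 steps counted, the shift has a median of +5.4 kcal/mol, eight of ten from +4.2 kcal/mol to +6.8 kcal/mol; among those counted, this step lies at the lower end of that span. Given a further step of the class, add 5.4 kcal/mol to its reaction energy at B3LYP-D3(BJ)/def2-SVP to estimate the one at B3LYP-D3(BJ)/def2-TZVP, give or take 1.4 kcal/mol (how far the span above reaches from its median); the margin tells how well the one level can stand in for the other in this class, not how accurate either is. For this step the rule yields -41.1 kcal/mol plus 5.4 kcal/mol, that is -35.7 kcal/mol; at B3LYP-D3(BJ)/def2-TZVP the calculation gives -36.9 kcal/mol, a gap of 1.2 kcal/mol, inside the margin. This step's reaction energy is better taken from ωB97M-V/def2-TZVP, which on the same geometries gives -47.7 kcal/mol.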